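The question is what barrier the calculation gives for the step `COc1cccc(C[C:7]#[CH:6])c1.C[S:3][OH:8]>>COc1cccc(C/[CH:7]=[CH:6]/[S@:3](C)=[O:8])c1`, where that barrier stands among the steps of its class, and what allowance carries over to a next step of the class. In the alkyne `[CH:6]#[C:7]Cc1cccc(OC)c1`, the terminal carbon C6 bears one hydrogen, and its neighbour across the triple bond, C7, bears a methylene group that links it to a benzene ring with a methoxy group in the meta position. In the sulfenic acid `C[S:3][OH:8]`, S3 bears a methyl group and O8, and O8 bears the hydrogen H8. The step drawn here, read from left to right, is a syn addition of a sulfenic acid to an alkyne over five centres, giving the vinyl sulfoxide. Two bonds form: C6-S3 joins the terminal carbon to sulfur, and C7-H8 joins the hydrogen of the acid to the internal carbon. One bond breaks: O8-H8. C7-C6, a triple bond in the alkyne, is drawn as a double bond in the product `COc1cccc(C/[CH:7]=[CH:6]/[S@:3](C)=[O:8])c1`. In that product, S3 bears a doubly bonded O8 and is drawn as a stereocentre, while the methylene group and S3 stand trans across C7-C6. Gas phase, electronic energies, barriers from the separated molecules; the geometries come from B3LYP-D3(BJ)/def2-SVP. This step's barrier is 15.5 kcal/mol at B3LYP/def2-SVP and 9.7 kcal/mol at B3LYP-D3(BJ)/def2-SVP: it moves by -5.8 kcal/mol. In its class the 338 steps computed alike have a median move of -6.4 kcal/mol; the middle eight tenths reach from -9.1 kcal/mol to -5.1 kcal/mol: this step lies inside that span. The rule to carry over to a next step of this class computed alike: barrier at B3LYP/def2-SVP plus the class's median gives the barrier at B3LYP-D3(BJ)/def2-SVP, within 2.7 kcal/mol for eight of ten or more of the steps counted. With no median added, this step's two barriers, 15.5 kcal/mol and 9.7 kcal/mol, are 5.8 kcal/mol apart; after the median is added the sum, 9.1 kcal/mol, stands 0.6 kcal/mol away, within the allowance. The 338 steps counted include this step.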